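All the forecaster could see: the structures, the bonds that change, the level, the medium and what was asked. What stayed hidden: every number of the calculation. The reaction as drawn: `c1nc2ncnc-2[c:7](n1Cc1ccc(NC(=O)CBr)cc1)[O-:3].[CH3:2][Br:5]>>[c:7]1([O:3][CH3:2])c2ncnc-2ncn1Cc1ccc(cc1)NC(=O)CBr.[Br-:5]`. The step is a displacement of halide from an alkyl halide by an aryloxide. In the substrate, O3 carries the formal negative charge and is bonded to ring carbon C7. In the bromomethane, C2 carries Br5. Between the two sides, O3-C2 forms and C2-Br5 breaks, and the product has a methyl group on O3 beside a separate bromide ion.

The forecaster pictured a backside displacement at the methyl carbon, with bromide leaving opposite O3. The forecaster thought the main question would be how good a nucleophile O3 is. It reasoned that the charge would spread through the fused rings, and that O3 would act as a stabilized oxygen, only moderately basic. The forecaster argued that the anion would have to pull charge back onto O3 and hand it to the departing bromide. The forecaster assumed that bromide would be a good leaving group, but it expected a real barrier, larger than for oxygen anions with localized charge. It reasoned that this weak nucleophile would offer moderate driving force, and that the transition state would be fairly central or slightly late. The forecaster expected C2-Br5 to be stretched there and O3 to be close to bonding.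

Now for the calculated side. Behind both energies and geometries stands OrbMol v2 (a neural network potential). Gas-phase free energy (298 K and 1 atm, Grimme's treatment of low modes) is meant, measured from the two partners' complex, unless noted. Height first: this step comes out with a barrier of 24.9 kcal/mol. The blind forecast of 17.0 kcal/mol for the barrier turned out 7.9 kcal/mol too low. The path was followed from one starting conformer.

Next, the electrons at the saddle point. GFN2-xTB gave both the charges and the Wiberg bond orders. Where does the charge go? The substrate has given up charge at the transition state, and the bromomethane has taken up charge at the transition state. How far have the bonds come? The transition state shows O3-C2 with a bond order of 0.47 at the saddle and C2-Br5 with a bond order of 0.41. The link from O3 back to the ring appears as C7-O3 with a bond order of 1.35.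

Now the geometry, bromide side: the reactant has C2-Br5 at 1.96 Å at the start of the path, and the transition state shows C2-Br5 measuring 2.60 Å in the transition state. The guess of 2.36 Å for C2-Br5 turned out 0.24 Å too short. On the oxygen side, the product has O3-C2 of length 1.45 Å at the product end of the path, and the transition state shows O3-C2 of length 1.84 Å at the saddle point. The guess of 2.00 Å for O3-C2 lay 0.16 Å too long. The potential imitates ωB97M-V with def2-TZVPD.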